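`[Pd+:5](<-[P:4](C(C)(C)C)(C(C)(C)C)C(C)(C)C)([c:6]1c(C(NCc2ccc(cc2)C(C)(C)C)=O)[nH]nc1C)<-[OH:2][B-:3]([c:1]1ccc(F)cc1)(O)O`

Two aryl groups meet in this step: a para-fluorophenyl group sits on boron B3, and a pyrazole ring sits on palladium Pd5 through its carbon C6.

`[Pd+:5](<-[P:4](C(C)(C)C)(C(C)(C)C)C(C)(C)C)([c:6]1c(C(NCc2ccc(cc2)C(C)(C)C)=O)[nH]nc1C)<-[OH:2][B-:3]([c:1]1ccc(F)cc1)(O)O>>[Pd:5](<-[OH:2][B:3](O)O)([c:6]1c(n[nH]c1C(=O)NCc1ccc(C(C)(C)C)cc1)C)([c:1]1ccc(cc1)F)<-[P:4](C(C)(C)C)(C(C)(C)C)C(C)(C)C`

What happens here is the transmetalation of an aryl boronate to palladium. The pyrazole ring carries a methyl group on one side of C6 and, on the other, an amide whose nitrogen bears a benzyl group with a para tert-butyl substituent. Pd5 has a formal positive charge and B3 a formal negative one. Pd5 carries tri-tert-butylphosphine through P4. O2, a hydroxyl oxygen on B3, gives both its electrons to Pd5, and two further hydroxyl groups complete the boronate. The drawing leaves it out, but C1 bridges B3 and Pd5 from the start. C1 leaves B3 for Pd5. In the end structure both aryl groups sit on the metal, O2 stays attached to Pd5, and the formal charges are gone. Energies and coordinates stem from a neural network potential named OrbMol v2.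

The forecaster read Pd5 as a cationic, three-coordinate centre with an extra contact, held by the phosphine and C6, with the boronate attached through O2. With C1 already leaning in opposite P4, the ring of Pd5, O2, B3 and C1 seemed preorganised, leaving only a shift of C1 from a loose contact to a true sigma bond while B3 flattened. The forecaster judged the intrinsic barrier small, an electron-rich boronate meeting a strongly electrophilic metal, but set against that the ring strain, the placing of an aryl opposite a strongly donating phosphine, and the slight drain of the para fluorine on the nucleophilicity of C1. The step was taken to run clearly downhill, as charge separation collapsed in the gas phase to give a neutral diaryl palladium carrying a neutral boric acid, perhaps helped by hydrogen bonds to the amide or pyrazole. A strong bond from metal to carbon replacing a polar bond from boron to carbon promised a gain, though the weakly held boric acid and the crowding were thought to offset part of it. The saddle point was placed fairly early to central, with the forming bond only modestly longer than its final value and the breaking bond well stretched.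

The calculation gives its own account of the step. The potential stands in for ωB97M-V with def2-TZVPD. The figures that follow belong to the step drawn above. Values are gas-phase electronic energy, measured from the first minimum. The step climbs a 10.7 kcal/mol barrier. The barrier rests on one starting conformer. On the barrier the forecaster offered 9.5 kcal/mol, which is 1.2 kcal/mol too low. The end lies 4.3 kcal/mol below the start, leaving a barrier of 15.0 kcal/mol for the way back. For end minus start the guess stood at -15.0 kcal/mol, 10.7 kcal/mol too low.

The geometry follows the transfer of C1 from boron to the metal. At the saddle point C1 stands opposite P4, and O2 opposite C6. Pd5-C1 moves from 2.36 Å in the form it leaves to 2.15 Å in the transition structure and to 2.02 Å in the form it reaches. The guess for the forming bond at the saddle point, 2.18 Å, came out 0.03 Å too long. C1-B3 is 1.65 Å in the form it leaves and 1.98 Å at the transition state. On the breaking bond at the saddle point the forecaster offered 1.90 Å, which is 0.08 Å too short. The total of the angles between the oxygens at B3 reads 341° in the transition state, against 329° in the form it leaves and 360° in the form it reaches. The atoms around the metal complete the account. The angle C6-Pd5-C1 reads 85° at the saddle, against 97° in the form it leaves and 80° in the form it reaches. In the form it leaves the angle C6-Pd5-O2 is 165°, at the saddle point 163°, in the form it reaches 162°. Pd5-P4 is 2.33 Å in the form it leaves, 2.38 Å at the saddle and 2.47 Å in the form it reaches. No further arrangement of the groups round palladium was computed.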